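`CC(=O)O[C:5]([CH:2]=[CH2:6])=[CH2:4].O=C1OC(=O)[CH:8]=[CH:7]1`

Six carbon atoms, C6, C2, C5, C4, C8 and C7, make up the ring of reacting atoms at the saddle point, which has the exo shape. Four of them belong to the diene `CC(=O)O[C:5]([CH:2]=[CH2:6])=[CH2:4]`, whose C5 carries the acetate group through oxygen. The other two, C7 and C8, are the ring alkene carbons of `O=C1OC(=O)[CH:8]=[CH:7]1`.

Which bonds change? C6-C7 forms and C4-C8 forms, one at each methylene end of the diene. C6-C2 drops to a single bond, C5-C4 drops to a single bond, and C7-C8 drops to a single bond. C2-C5 rises to a double bond. The product `CC(=O)O[C:5]1=[CH:2][CH2:6][C@H:7]2C(=O)OC(=O)[C@H:8]2[CH2:4]1` holds a new cyclohexene ring joined to the anhydride ring at C7 and C8.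

Where do the structures come from? The saddle point and the minima on both sides were optimised at B3LYP-D3(BJ)/def2-SVP in the gas phase. Every other level named below is a single point on those same structures.

How are the energies counted? Throughout, barriers are counted from the separated molecules; unless something else is named they are given in electronic energy, in the gas phase, at B3LYP-D3(BJ)/def2-SVP.

What does each of the other levels do to the height of the saddle point, and which way does each shift go? The levels are taken by name, with the geometry's own functional in the triple-zeta basis set at the start.

For that level, in electronic energy in the gas phase, the change from B3LYP-D3(BJ)/def2-SVP to B3LYP-D3(BJ)/def2-TZVP//B3LYP-D3(BJ)/def2-SVP raises the barrier, counted from the separated molecules, by 2.8 kcal/mol.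

Next comes the Minnesota functional, where in electronic energy in the gas phase, the change from B3LYP-D3(BJ)/def2-SVP to M06-2X/def2-TZVP//B3LYP-D3(BJ)/def2-SVP raises the barrier, counted from the separated molecules, by 5.4 kcal/mol.

Three levels share the range-separated functional. With the split-valence basis set, in electronic energy in the gas phase, the change from B3LYP-D3(BJ)/def2-SVP to ωB97X-D/def2-SVP//B3LYP-D3(BJ)/def2-SVP raises the barrier, counted from the separated molecules, by 4.1 kcal/mol. With the triple-zeta basis set of the same family, in electronic energy in the gas phase, the change from B3LYP-D3(BJ)/def2-SVP to ωB97X-D/def2-TZVP//B3LYP-D3(BJ)/def2-SVP raises the barrier, counted from the separated molecules, by 7.0 kcal/mol. With the Pople basis set, in electronic energy in the gas phase, the change from B3LYP-D3(BJ)/def2-SVP to ωB97X-D/6-311+G(d,p)//B3LYP-D3(BJ)/def2-SVP raises the barrier, counted from the separated molecules, by 5.3 kcal/mol.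

How high, then, does the saddle point stand at each level? At the geometry's own level the computed height is a 6.1 kcal/mol barrier in electronic energy above the separated molecules at B3LYP-D3(BJ)/def2-SVP in the gas phase. The single point in the triple-zeta basis set yields an 8.9 kcal/mol barrier in electronic energy above the separated molecules at B3LYP-D3(BJ)/def2-TZVP//B3LYP-D3(BJ)/def2-SVP in the gas phase. The Minnesota single point comes out as an 11.4 kcal/mol barrier in electronic energy above the separated molecules at M06-2X/def2-TZVP//B3LYP-D3(BJ)/def2-SVP in the gas phase.

The three remaining single points are taken in the order used for the shifts. The calculation finds a 10.2 kcal/mol barrier in electronic energy above the separated molecules at ωB97X-D/def2-SVP//B3LYP-D3(BJ)/def2-SVP in the gas phase. After it stands a 13.0 kcal/mol barrier in electronic energy above the separated molecules at ωB97X-D/def2-TZVP//B3LYP-D3(BJ)/def2-SVP in the gas phase. The Pople basis set closes the series with an 11.3 kcal/mol barrier in electronic energy above the separated molecules at ωB97X-D/6-311+G(d,p)//B3LYP-D3(BJ)/def2-SVP in the gas phase.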